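`CCS(=O)(=O)c1ccc([C@@H:1](NC(C)=O)[C:5](=[O:2])[NH:7][c:6]2scc(-c3cc(C#N)cc(F)c3OC)[cH:3]2)cc1`

Start at the ethyl group on the left of the drawing, pass through the sulfone and cross the benzene ring to the opposite position, where C1 sits. C1 carries a hydrogen and an acetamido group, and C1-C5 leads to the carbonyl carbon C5, which bears O2. From C5 the chain reaches N7, which holds H7 and the thiophene carbon C6. C6 is bonded to the ring sulfur and to C3, and the far end of the molecule is a second benzene ring with cyano, fluoro and methoxy groups. The moving part is C5-N7, the bond between the carbonyl carbon and the nitrogen. What happens here is a rotation about the bond from carbon to nitrogen in an N-aryl amide. The side of O2 is held by H7 at the outset and by C6 at the finish. Energies and geometries come from a neural network potential named OrbMol v2.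

The forecaster read the start as the less favoured cis amide, with H7 beside O2 and the thienyl ring pressed against the branched carbon C1, and took the end for the ordinary trans amide, where the ring could lie flat with the carbonyl and perhaps make a weak contact with O2. It reasoned that an unsubstituted anilide already leaned to trans and that the bulk at C1 plus those contacts would widen the gap, and it placed the end well below the start. For the barrier, it argued that rotation broke the conjugation of the nitrogen lone pair with the carbonyl. It judged that the thiophene, already sharing that lone pair, weakened the amide bond and that the perpendicular geometry relieved some crowding, and it set the climb from the trans end a little under that of a simple secondary amide. Taking the cis start as the higher form, it subtracted the gap from that climb and arrived at a clearly reduced barrier. It also pictured the C5-N7 axis stretching toward a single bond at the saddle, with N7 pyramidalized.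

The potential aims to copy ωB97M-V/def2-TZVPD. What did the calculation give for the axis itself? C5-N7 runs from 1.37 Å through 1.45 Å at the top to 1.36 Å. For the axis at the saddle point the guess stood at 1.44 Å, 0.01 Å too short. Two torsions follow the turn. At the outset the torsion O2-C5-N7-H7 is about 5°, at the top 64°, at the finish about 175°. At the outset the torsion angle O2-C5-N7-C6 is about 175°, at the top -59°, at the finish about 5°. At the top both groups on N7 lean toward O2, one on each face of the carbonyl plane. Only one of the two ways over the top was calculated. The total of the bond angles around N7 goes from 360° at the outset to about 335° at the top and to 360° at the finish. C5-O2 is 1.21 Å at the outset, 1.20 Å at the top and 1.21 Å at the finish. At the outset C5-C1 is 1.53 Å, at the top 1.51 Å, at the finish 1.53 Å. The group joined through N7-C6 turns as well. At the top the twist about N7-C6 (zero when flat) comes to about 80°; it is about 70° at the outset and about 5° at the finish.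

What does the turn cost? Gas-phase electronic energy is meant, counted from the starting form, unless said otherwise. The rotation demands a climb of 20.1 kcal/mol in electronic energy to the saddle point. One starting conformer lies behind the barrier. The guess for the barrier in electronic energy, 12.5 kcal/mol, was 7.6 kcal/mol too low. The profile also gives 16.9 kcal/mol in electronic energy for the reverse step. Counted from the start, the final form is 3.2 kcal/mol higher in electronic energy. For end minus start in electronic energy the guess was -4.5 kcal/mol, 7.7 kcal/mol too low. Thermal terms yield 18.5 kcal/mol as the free energy of activation at 298 K (low modes treated after Grimme). The free energy of the step at 298 K comes to 2.0 kcal/mol.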